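`[CH:7]#[N+:1][S-:6].C[CH:8]=[O:2]>>C[C@@H:8]1[S:6][N:1]=[CH:7][O:2]1`

`N#CC[C:7]#[N+:1][S-:6].C[CH:8]=[O:2]>>C[C@H:8]1[S:6][N:1]=[C:7](CC#N)[O:2]1`

One class holds both reactions shown: taken from left to right as drawn, either one is a 1,3-dipolar cycloaddition of a nitrile sulfide to a carbonyl group.

The single change between the two reactions is the group on C7: a hydrogen atom in the hydrogen member, a cyanomethyl group in the cyanomethyl member. That group stands directly on an atom whose bonds change, on both sides of the arrow: on the left-hand side C7 is the end carbon of the nitrile sulfide, on the right-hand side a ring carbon. In the cyanomethyl member a methylene carbon is the atom bonded to C7, and the cyano group lies one carbon beyond it, outside the ring. In each member the left-hand side holds two molecules: the nitrile sulfide, with its chain C7, N1, S6, and acetaldehyde, with C8 doubly bonded to O2. Each right-hand side is one molecule with a five-membered ring. That ring runs from C8 through S6, N1, C7 and O2 back to C8. C7-O2 and S6-C8 are the new bonds. O2-C8 drops to a single bond. C7-N1, triple on the left-hand side, is double on the right-hand side, and the formal charges on N1 and S6 are gone.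

Lower means further towards the negative; at 1.0 kcal/mol or less apart, two reaction energies are too close to call; right-hand side less left-hand side, taken between the separate, relaxed molecules of the two sides: that is either member's reaction energy; reactants and products keep the structures optimised at B3LYP-D3(BJ)/def2-SVP, at whichever level their energy is computed; the four reaction energies are electronic energies, computed for the gas phase.

At M06-2X/def2-TZVP the hydrogen member shows a reaction energy of -39.6 kcal/mol, the cyanomethyl member one of -43.7 kcal/mol; the cyanomethyl member's reaction energy is the lower of the two, by 4.1 kcal/mol.

The hydrogen member has a reaction energy of -42.4 kcal/mol at ωB97M-V/def2-TZVP, the cyanomethyl member one of -47.5 kcal/mol, so that the cyanomethyl member lies 5.1 kcal/mol lower.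

Subtracting the hydrogen member's reaction energy from the cyanomethyl member's gives the energy of a formal exchange: the cyanomethyl member's reaction forwards, the hydrogen member's backwards.

The hydrogen member's reaction energy shifts by -2.8 kcal/mol between M06-2X/def2-TZVP and ωB97M-V/def2-TZVP; the cyanomethyl member's shifts by -3.8 kcal/mol; with its sign, the difference is -4.1 kcal/mol before and -5.1 kcal/mol after the change, 1.0 kcal/mol apart.

The count for this class covers 38 pairs built from 36 reactions: a reaction energy shifts by 4.0 kcal/mol in the median, a difference by 0.7 kcal/mol (sizes only); eight in ten differences change by 1.0 kcal/mol at most; a lower member can be named at M06-2X/def2-TZVP in 34 pairs: at ωB97M-V/def2-TZVP the same member is lower in 30, the other in none, and the call is too close in 4; that count includes this pair.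

In the case of one more pair from this class, the difference at M06-2X/def2-TZVP is kept as the estimate at ωB97M-V/def2-TZVP, with 1.0 kcal/mol either way covering eight cases out of ten; of the 34 ranked pairs the ranking survives in 30; one reaction energy alone shifts by 4.0 kcal/mol in the median, at least double the 0.7 kcal/mol of a difference; the 1.0 kcal/mol reflects how the differences scatter, not how accurate either level is.

In this pair the difference changes by 1.0 kcal/mol, within the rule's 1.0 kcal/mol; the cyanomethyl member stays the lower member, at M06-2X/def2-TZVP and at ωB97M-V/def2-TZVP.

How often such an estimate holds was counted on some computed cases of the class; for further cases it may hold less often.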